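Let us put the step on the board: `C1[C@H](CCc2[c:1]c(no2)OC[CH:8]=[CH2:3])CC[C@@H]2[C@H]1C[C@H](NC2)C(O)=O>>C1[C@H]2CN[C@@H](C[C@H]2C[C@@H](C1)CCc1onc2OC[C@@H:8]([c:1]12)[CH2:3])C(=O)O`. We begin with C1, a ring carbon that carries no hydrogen and bears the unpaired electron. Its ring holds an oxygen and a nitrogen side by side. On one side of C1 stands the ring carbon bearing the allyloxy group; on the other stands the ring carbon bearing the two-carbon chain out to the fused bicycle with its amine and its carboxylic acid. Within the allyl group, a methylene joins the oxygen to C8, and C8 is double-bonded to the terminal methylene C3.

Now we compare the two sides. C8-C1 forms, and C3-C8 becomes single. In the product, C3 is a methylene carrying the unpaired electron. What happens here is an attack of an aryl radical on an allyl group that closes a five-membered ring.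

Two questions go up on the board. How far apart are C8 and C1 in the transition state? And what length does C3-C8 have there? For the forming bond we find C8-C1 measuring 2.27 Å in the transition structure, set beside C8-C1 at 1.51 Å at the path's end. For the old double bond we find a C3-C8 length of 1.32 Å at the path's reactant end, a C3-C8 distance of 1.35 Å in the transition structure and a C3-C8 distance of 1.48 Å at the path's end.

That brings us to the energy, and we need to agree on our terms. Geometries and energies were taken from OrbMol v2, a neural network potential. For what we write next, barriers start from the minimum on the reactant side, as gas-phase free energy (low modes treated after Grimme, at 298 K and 1 atm). How high is the climb to this transition state? The calculation finds a 3.3 kcal/mol barrier. And where does the step finish? We write down a -32.8 kcal/mol reaction energy, between the path's two minima. The path was followed from one initial conformer. The potential approximates ωB97M-V in def2-TZVPD.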